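`C[N+:9](=[CH2:6])[CH2-:3].c1cncc([C:5]#[CH:10])c1`

One position changes in this series: C6, and the group it bears is hydrogen, vinyl, acetyl, methyl or ethyl. Everything else is common to the members: the methyl group on N9, the methylene end C3, and the alkyne partner `C#Cc1cccnc1`.

What do all five members share? The hydrogen member can stand for them: `C[N+:9](=[CH2:6])[CH2-:3].c1cncc([C:5]#[CH:10])c1>>C[N:9]1[CH2:6][CH:10]=[C:5](c2cccnc2)[CH2:3]1`. The three-atom unit C3, N9, C6 meets the alkyne carbons C5 and C10. C6-C10 forms and C3-C5 forms, two new carbon-carbon bonds, and a ring of five atoms closes through C6, C10, C5, C3 and N9. C5 carries the pyridine ring and keeps it, and C10 keeps its hydrogen. In each product the ring holds one double bond, between C5 and C10.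

Where does the variation sit? Directly on C6, one of the atoms that gains a bond, and in the product on the ring carbon between N9 and C10. The hydrogen member starts from `[CH2:6]=[N+:9]([CH2-:3])C`. The other four start from `C=C/[CH:6]=[N+:9](\[CH2-:3])C` for vinyl, `[CH2-:3]/[N+:9](C)=[CH:6]\[C:7](C)=[O:2]` for acetyl, `[CH2-:3]/[N+:9](C)=[CH:6]\C` for methyl and `[CH2-:3]/[N+:9](C)=[CH:6]\CC` for ethyl. As drawn, the members fall into three groups. Hydrogen puts no carbon group on C6. Methyl and ethyl attach a saturated carbon chain. Vinyl and acetyl attach a carbon that carries a double bond: to another carbon in the vinyl member, and from C7 to O2 in the acetyl member.

How high is the barrier in each member? The level here is ωB97M-V/def2-TZVP//B3LYP-D3(BJ)/def2-SVP in the gas phase and the kind of energy electronic energy, save where another is named; a barrier is measured from the separated molecules. The calculation places the five members as follows, in rising order of the barrier in electronic energy above the separated molecules at ωB97M-V/def2-TZVP//B3LYP-D3(BJ)/def2-SVP in the gas phase: the hydrogen member, -1.1 kcal/mol; the vinyl member, 0.8 kcal/mol, and the ethyl member, 1.1 kcal/mol, and the methyl member, 1.2 kcal/mol, about the same; the acetyl member, 5.7 kcal/mol. Across the series it gives a range of 6.8 kcal/mol between the lowest and the highest value of the barrier in electronic energy above the separated molecules at ωB97M-V/def2-TZVP//B3LYP-D3(BJ)/def2-SVP in the gas phase in the series.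

What else changes from member to member? Does the reaction energy go along with the barrier here? In rising order of the reaction energy in electronic energy between the separate, relaxed molecules of the two sides at ωB97M-V/def2-TZVP//B3LYP-D3(BJ)/def2-SVP in the gas phase: the hydrogen member, -87.7 kcal/mol; the ethyl member, -86.6 kcal/mol, and the methyl member, -85.9 kcal/mol, about the same; the vinyl member, -82.7 kcal/mol; the acetyl member, -71.7 kcal/mol. Among the five members, in every pair that differs in both, the lower barrier in electronic energy above the separated molecules at ωB97M-V/def2-TZVP//B3LYP-D3(BJ)/def2-SVP in the gas phase goes with the lower reaction energy between the separate, relaxed molecules of the two sides.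

The new bonds come next. By bond order is meant the Wiberg bond order in the IAO basis, by charge the IAO charge, at B3LYP-D3(BJ)/def2-SVP. How far has each of them come at the saddle point? The transition state is early in all five members. Two members give a view of the bonds themselves. C6-C10 stands at 17% of its change in bond order at the transition state of the hydrogen member, and C3-C5 stands at 11% of its change in bond order. Turning to acetyl, C6-C10 stands at 27% of its change in bond order at the transition state of the acetyl member, and C3-C5 stands at 24% of its change in bond order.

And the charge on C6, the atom that bears the group, at the transition state? In rising order of the charge on C6 at the transition state: the hydrogen member, -0.31 e; the acetyl member, -0.18 e; the ethyl member, -0.13 e, and the methyl member, -0.12 e, and the vinyl member, -0.12 e, about the same. Among the five members, in four of the seven pairs that differ in both, the lower barrier in electronic energy above the separated molecules at ωB97M-V/def2-TZVP//B3LYP-D3(BJ)/def2-SVP in the gas phase goes with the more negative charge on C6 at the transition state, in the other three with the less negative: the two do not go one way together.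

The next atom is C3, the methylene end of the unit. In rising order of the charge on C3 at the transition state: the ethyl member, -0.31 e, and the hydrogen member, -0.30 e, and the methyl member, -0.30 e, about the same; the vinyl member, -0.26 e; the acetyl member, -0.20 e. Among the five members, in every pair that differs in both, the lower barrier in electronic energy above the separated molecules at ωB97M-V/def2-TZVP//B3LYP-D3(BJ)/def2-SVP in the gas phase goes with the more negative charge on C3 at the transition state; in two further pairs the barrier differs though that charge does not.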